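`CC(C)(C)/[CH:9]=[CH:6]/[CH2:3][SiH:7](C)C>>CC(C)(C)[C@H:9]([SiH:7](C)C)[CH:6]=[CH2:3]`

`CC(C)C/[CH:9]=[CH:6]/[CH2:3][SiH:7](C)C>>CC(C)C[C@H:9]([CH:6]=[CH2:3])[SiH:7](C)C`

Each of the two reactions drawn here, read from left to right, is a 1,3-silyl shift of an allylsilane.

The single change between the two structures is the group on C9. The tert-butyl member carries a tert-butyl group there, whose central carbon is bonded to C9 and to three methyl groups. The isobutyl member carries an isobutyl group, whose methylene carbon is bonded to C9 and to a carbon bearing two methyl groups. The two groups are isomers of four carbons each. The remainder of the reactant is common to both members: C9 is joined by a double bond to C6, C6 is joined to the methylene carbon C3, and C3 bears the dimethylsilyl group, in which Si7 holds one hydrogen and two methyl groups. In both reactions Si7-C9 forms and Si7-C3 breaks. C6-C9 drops to a single bond, and C3-C6 rises to a double bond. The varied group thus sits directly on an atom that gains a bond. Each product is a terminal alkene: C3 is now a methylene end, double-bonded to C6, and C6 is attached to C9. C9 bears Si7, the varied group and one hydrogen, and is drawn as a stereocentre.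

For either member a barrier is the height above the reactant at its lowest located minimum; no lower barrier is named where the two lie within 1.0 kcal/mol; all barriers here come from one level, B3LYP-D3(BJ)/def2-SVP, in the gas phase; both kinds of energy rest on the geometries computed at B3LYP-D3(BJ)/def2-SVP, and the harmonic frequencies are computed there too; 298.15 K and 1 atm, ideal gas, are the conditions of the free energies. In electronic energy, the tert-butyl member has a barrier of 52.1 kcal/mol and the isobutyl member one of 51.3 kcal/mol: the two lie 0.8 kcal/mol apart, too close to call. For the tert-butyl member the barrier in free energy is 52.7 kcal/mol, for the isobutyl member it is 51.3 kcal/mol: the two lie 1.4 kcal/mol apart, and the isobutyl member has the lower barrier. With the change of the kind of energy the tert-butyl member's barrier moves by +0.6 kcal/mol and the isobutyl member's by 0.0 kcal/mol; taken as the isobutyl member's barrier less the tert-butyl member's, the gap is -0.8 kcal/mol in electronic energy and -1.4 kcal/mol in free energy, a move of 0.6 kcal/mol. Across 245 counted pairs of 186 reactions in this class, a single barrier moves by a median of 0.4 kcal/mol, the gap of a pair by a median of 0.3 kcal/mol, signs left aside; eight of ten gaps keep within 0.6 kcal/mol; where the gap is called in electronic energy, in 158 pairs, the order holds in free energy in 145, turns in none and is too close to call in 13; this pair is one of those counted. For a further pair of this class, the gap in electronic energy carries over to free energy as it is, within 0.6 kcal/mol in eight cases of ten; a barrier by itself moves by 0.4 kcal/mol in the median, more than a gap (0.3 kcal/mol) but less than twice as far; these numbers leave aside how near the harmonic treatment comes to the truth. With 0.6 kcal/mol, the move of this pair's gap lies within the 0.6 kcal/mol that eight of ten keep; and an order that cannot be called in electronic energy is called in free energy: the lower barrier is the isobutyl member's.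

How often such an estimate holds was counted on some computed cases of the class; for further cases it may hold less often.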